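`Fc1cc(F)cc([C:3]2=[CH:1][C@@H:4]([SiH3:8])[CH:6]=[CH:7]2)c1`

Start with what hangs on the ring. The molecule is a five-membered carbon ring with two double bonds, and it carries two substituents. A silyl group, silicon with three hydrogens, sits on C4, which also bears one hydrogen and is the one saturated carbon of the ring. C4 has two ring neighbours, C1 and C6. C1 is double-bonded to C3, and C6 is double-bonded to C7. The second substituent, a difluorophenyl ring, sits on C3, and C3 is joined to C7 by a single bond, so the aryl-bearing carbon stands opposite the C4-C6 edge.

The reaction as drawn: `Fc1cc(F)cc([C:3]2=[CH:1][C@@H:4]([SiH3:8])[CH:6]=[CH:7]2)c1>>Fc1cc(F)cc([C:3]2=[CH:7][C@H:6]([SiH3:8])[CH:4]=[CH:1]2)c1`. Reading the two sides against each other, the silyl group sits on C6 on the right, and the aryl ring stays on C3. Si8-C6 forms and Si8-C4 breaks. C4-C1 rises to a double bond and C7-C3 rises to a double bond, while C6-C7 drops to a single bond and C3-C1 drops to a single bond. That makes one bond formed, one broken and four changing order. C4 and C6 are directly bonded, so silicon moves to the adjacent ring carbon.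

As drawn, from left to right, this step is a [1,5]-sigmatropic shift of a silyl group around a cyclopentadiene ring.

From the structures alone, the forecaster reasoned that C3 would stand between C1 and C7 in a mirror-symmetric way. It concluded that reactant and product would be mirror images of each other, so that the transition state would lie halfway and be central. The forecaster pictured silicon partly bonded to both carbons at that point, with its two bonds to the ring equal in length. It expected those two bonds to change together in a single concerted event, along a path of one stage. The forecaster argued that the long, polarizable bond from silicon to carbon would let the group bridge two carbons at once. It expected this shift to be easier than the corresponding hydrogen or alkyl shifts, and it put a figure on the barrier. The forecaster judged that the aryl ring would be remote and would have a small effect.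

Now the path. Three things to watch from here: where the top lies, how high it is, and what the two bonds at silicon do on the way. Energies are given in electronic energy at B3LYP-D3(BJ)/def2-SVP in the gas phase, unless something else is named, and a barrier is counted from the minimum at the reactant end of the path. The bond orders are of Wiberg's kind, in the IAO basis and the charges are IAO charges.

The thing to look at is where silicon stands between C4 and C6. On the climb, at 26% of the stretch of the path in which the bonds change the electronic energy at B3LYP-D3(BJ)/def2-SVP in the gas phase is 8.5 kcal/mol above the minimum at the reactant end of the path, with Si8-C6 at 2.38 Å (bond order 0.16), Si8-C4 at 1.99 Å (0.69).

Next stop is the top of the path. Where does it lie? The transition state comes at 50% of the stretch of the path in which the bonds change. The blind forecast that the transition state would be central holds: judged by how far the bond changes have come, the transition state is central.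

What do the two bonds at silicon look like up there? At 50% of the stretch of the path in which the bonds change the electronic energy at B3LYP-D3(BJ)/def2-SVP in the gas phase is 14.1 kcal/mol above the minimum at the reactant end of the path, with Si8-C6 at 2.16 Å (bond order 0.42), Si8-C4 at 2.16 Å (0.42).

The height of that top is the number to keep: the calculation arrives at a barrier in electronic energy above the minimum at the reactant end of the path at B3LYP-D3(BJ)/def2-SVP in the gas phase that comes to 14.1 kcal/mol. Beside it stands a barrier in electronic energy above the minimum at the reactant end of the path at ωB97M-V/def2-TZVP//B3LYP-D3(BJ)/def2-SVP in the gas phase that comes to 12.5 kcal/mol. For the height, the blind forecast of 15.0 kcal/mol for the barrier in electronic energy above the minimum at the reactant end of the path at B3LYP-D3(BJ)/def2-SVP in the gas phase came out 0.9 kcal/mol too high, which counts as a hit.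

Now the two bonds at silicon, taken one at a time. Si8-C6 is half changed at 50% of the stretch of the path in which the bonds change, and Si8-C4 is half changed at 50% of that stretch. On the sequence: the blind forecast that the two bonds would change together along the path is left without a verdict here. The shape of the energy profile is the remaining item here: the forecast that the path would run in one stage holds: the path has a single stage.

Past the top, the thing to read is again the pair of lengths and bond orders at silicon. On the descent, at 97% of the stretch of the path in which the bonds change the electronic energy at B3LYP-D3(BJ)/def2-SVP in the gas phase is 2.5 kcal/mol above the minimum at the reactant end of the path, with Si8-C6 at 1.94 Å (bond order 0.76), Si8-C4 at 2.57 Å (0.07).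

The point at 97% of that stretch is not the path's end: its energy stands 2.6 kcal/mol above the minimum at the product end of the path. The calculation gives a reaction energy of -0.1 kcal/mol in electronic energy between the minima at the two ends of the path at B3LYP-D3(BJ)/def2-SVP in the gas phase.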